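`C[CH:1]=[N+:6]=[N-:2].CC(C)[C:3]#[CH:5]`

Ring to keep in view: five atoms, C1, N6 and N2 from `C[CH:1]=[N+:6]=[N-:2]`, C3 and C5 from `CC(C)[C:3]#[CH:5]`. For the isopropyl member the whole step is drawn as `C[CH:1]=[N+:6]=[N-:2].CC(C)[C:3]#[CH:5]>>CC(C)[C:3]1=[CH:5][C@H:1](C)[N:6]=[N:2]1`. Two bonds form in it, C1-C5 and N2-C3, and those two close the ring. In the drawing C1-N6 drops to a single bond, and C5-C3 goes from triple to double. The ring of the product, `CC(C)[C:3]1=[CH:5][C@H:1](C)[N:6]=[N:2]1`, keeps a double bond between C3 and C5 and carries the methyl group on C1.

The one change sits on C3. In the second member the alkyne is `COC[C:3]#[CH:5]`, and the product is `COC[C:3]1=[CH:5][C@H:1](C)[N:6]=[N:2]1`. The branched isopropyl carbon is attached straight to C3, and in the methoxymethyl group a methylene links C3 to the ether oxygen. Everything else in the two reactions is identical. So the varied group stands right on an atom that gains a bond, N2-C3, and next to C5, the alkyne end of C1-C5.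

Questions for later me: what does the swap do to the barrier? Does N2-C3, at the carbon with the group, look any different at the transition state? Does C1-C5, at the other alkyne carbon, look different too? And where does each step end?

Convention for these notes: unless the sentence names something else, read every energy as electronic energy at ωB97M-V/def2-TZVP on geometries from B3LYP-D3(BJ)/def2-SVP in the gas phase and every barrier as measured from the separated molecules. Now the swap itself: from the methoxymethyl member to the isopropyl member the barrier in electronic energy above the separated molecules at ωB97M-V/def2-TZVP//B3LYP-D3(BJ)/def2-SVP in the gas phase goes up by 2.2 kcal/mol, from 12.3 kcal/mol to 14.5 kcal/mol.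

On to the two transition states, with one note on bond orders: the bond orders are of Wiberg's kind, in the IAO basis, at B3LYP-D3(BJ)/def2-SVP. I take N2-C3 at the substituted carbon, then C1-C5, each by its length and by its progress. Setting the members side by side, the two members are about the same in the C1-C5 distance, the N2-C3 distance, the share of its change in bond order that C1-C5 has made and the share of its change in bond order that N2-C3 has made, all at the transition state.

Where on the path does the saddle point sit in each member? In the calculation, the transition state is early in both members.

Then the end of the path, the closed ring in each member: the reaction energy in electronic energy between the separate, relaxed molecules of the two sides at ωB97M-V/def2-TZVP//B3LYP-D3(BJ)/def2-SVP in the gas phase for the methoxymethyl member, -60.7 kcal/mol, and that for the isopropyl member, -59.7 kcal/mol, are about the same.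

Does the effect hang on the method? Back at the method of the geometries, the barrier in electronic energy above the separated molecules at B3LYP-D3(BJ)/def2-SVP in the gas phase for the methoxymethyl member, 9.1 kcal/mol, is lower than that for the isopropyl member, 11.3 kcal/mol.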